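Let us read the two reactions off the page before any number comes in. Here is the aminomethyl member: `C[CH:1](CN)[CH:3](O)[OH:2]>>O[CH:3]=[O:2].C[CH2:1]CN`. Here is the hydrazinylmethyl member: `C[CH:1](CNN)[CH:3](O)[OH:2]>>O[CH:3]=[O:2].C[CH2:1]CNN`. What do you see at the reacting atoms? C1 carries a methyl group, a hydrogen, the group that varies, and C3. C3 carries a hydrogen and two hydroxyl groups, one of them O2 with H2. C3-C1 breaks, O2-H2 breaks, and C1-H2 forms. C1, C3, O2 and H2 make a ring of four atoms at the saddle point. The products are `O=CO` and an amine or a hydrazine, `CCCN` in one case and `CCCNN` in the other.

Where does the change sit? The group on C1 is a methylene bearing nitrogen in both members. The extra nitrogen of the hydrazinylmethyl group hangs on that first nitrogen, three bonds out from C1.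

What would you make of that with no computer at hand? The forecaster reasoned that a change at such a distance could act only through induction and through contacts of the nitrogen lone pairs with the hydroxyl groups. It thought the second nitrogen should pull a little on charge building at C1, which would bring the barrier down. It reasoned that the extra lone pairs might stabilise the reactant, which would push the barrier up. The forecaster judged both effects to be small and opposed, and it expected the two barriers to come out about equal with only a sliver between them.

Now for energies, and you need the convention: energies are given in electronic energy at B3LYP-D3/TZVP in the gas phase, unless something else is named, and a barrier is counted from the reactant as the data set optimised it on its own. The energies are the RGD1 data set's own, at B3LYP-D3/TZVP; the set assigned each saddle point to its reaction with a trained classifier and reports no path followed from any of them at a DFT level; bond orders and charges are ours, at B3LYP-D3(BJ)/def2-SVP on the data set's geometries. The calculation gives a clear answer for the pair: the barrier in electronic energy at B3LYP-D3/TZVP in the gas phase (above the reactant as the data set optimised it on its own) of the aminomethyl member lies 6.4 kcal/mol below that of the hydrazinylmethyl member. On which barrier stands where: the blind forecast that the two barriers would come out about the same does not hold: the barrier in electronic energy at B3LYP-D3/TZVP in the gas phase (above the reactant as the data set optimised it on its own) for the aminomethyl member, 73.3 kcal/mol, is lower than that for the hydrazinylmethyl member, 79.7 kcal/mol. On the size of the gap: the blind forecast of 0.5 kcal/mol for the gap between the two barriers in electronic energy at B3LYP-D3/TZVP in the gas phase (above the reactant as the data set optimised it on its own) came out 5.9 kcal/mol too small.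

Next you look at the saddle points themselves. A word on the yardstick: the bond orders are of Wiberg's kind, in the IAO basis, at B3LYP-D3(BJ)/def2-SVP on the data set's geometries. The varied group stands on C1, and the two changing bonds at C1 are C3-C1 and C1-H2. For one member the calculation finds that C3-C1 is further along than C1-H2 at the transition state of the aminomethyl member. For the other it finds that C3-C1 is further along than C1-H2 at the transition state of the hydrazinylmethyl member. Set side by side, the two members are about the same in the mean share of their change in bond order that the three forming and breaking bonds have made, the share of its change in bond order that C1-H2 has made, the share of its change in bond order that O2-H2 has made, the share of its change in bond order that C3-C1 has made and the synchronicity, all at the transition state. On the position of the saddle point, the transition state is central in both members.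

What is left that differs? Look at the product side, where the calculation finds that the reaction energy in electronic energy at B3LYP-D3/TZVP in the gas phase (between the molecules of the two sides, each as the data set optimised it on its own) for the hydrazinylmethyl member, 9.0 kcal/mol, is higher than that for the aminomethyl member, 2.7 kcal/mol.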